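`CC(C)(C)[C@@H:5]1[CH2:4][C:3](=O)[O:1]1`

You see a tert-butyl group and one hydrogen on C5, a methylene at C4, and at C3 a carbonyl carbon that also bears O1: `CC(C)(C)[C@@H:5]1[CH2:4][C:3](=O)[O:1]1>>CC(C)(C)[CH:5]=[CH2:4].O=[C:3]=[O:1]`. The step drawn here, read from left to right, is a loss of carbon dioxide from a beta-lactone ([2+2] cycloreversion to an alkene). What does the reactant look like? O1, C3, C4 and C5 make up a four-membered ring, with C5 as its one stereocentre. Which bonds break? Two: C4-C3 and C5-O1. What stands on the product side? C4-C5 rises to a double bond, which gives the alkene with the tert-butyl group on C5. O1-C3 rises to a double bond, and C3 then holds two oxygens, O1 and the carbonyl oxygen, in carbon dioxide. The alkene has no stereocentre. Nothing was optimised in a solvent model: the gas-phase geometries are kept, and the energy in such a model is computed on them as they are; one level serves throughout, B3LYP-D3(BJ)/def2-SVP, and the energies are electronic; as its zero a barrier has the reactant at its lowest located minimum. For this step the calculation gives a barrier of 36.3 kcal/mol in the gas phase and of 34.8 kcal/mol in a conductor-like polarizable continuum model of toluene, and the shift is -1.5 kcal/mol. In the class as counted, 172 steps, the shifts centre on a median of -2.1 kcal/mol, with eight of ten inside -3.5 kcal/mol to -0.3 kcal/mol; this step, itself counted, lies within that span. Turning to a further step of this class, the barrier in the gas phase less 2.1 kcal/mol serves as the estimate of the one in the conductor-like model of toluene, plus or minus 1.8 kcal/mol, the farthest that the span runs from its median; the margin takes up the spread of the shift: how near a continuum model comes to a real solvent is another matter; the margin of this class is larger than half of its median shift (1.8 kcal/mol against 2.1 kcal/mol): in eight of ten counted steps the barrier shifts the same way, by -3.5 kcal/mol at one end and -0.3 kcal/mol at the other. Worked through for this step, 36.3 kcal/mol less 2.1 kcal/mol equals 34.2 kcal/mol, beside 34.8 kcal/mol computed in the conductor-like model of toluene; the gap, 0.6 kcal/mol, lies inside the margin; the barrier in the gas phase, left as it is, lies 1.5 kcal/mol from the value computed in the conductor-like model of toluene.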